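Read the substituents off the drawing before anything else: `CC(=O)[C:6]#[N+:9][S-:2].CCS(=O)(=O)[C:8]#[N:5]>>CCS(=O)(=O)[c:8]1[s:2][n:9][c:6](C(C)=O)[n:5]1`. On the left stand two small molecules, and each carries one group on a reacting carbon. The first, `CC(=O)[C:6]#[N+:9][S-:2]`, has an acetyl group on C6: the carbonyl carbon of that group is bonded directly to C6 and bears the oxygen and a methyl group. C6 is joined by a triple bond to N9. N9 carries the formal plus charge, and S2, at the end of the chain, carries the formal minus charge. N9 and S2 bear no other group. The second molecule, `CCS(=O)(=O)[C:8]#[N:5]`, has an ethylsulfonyl group on C8: the sulfonyl sulfur, with its two oxygens and its ethyl group, is bonded directly to C8. That sulfur is a different atom from S2, and it is not one of the reacting atoms. C8 is joined by a triple bond to N5, and N5 is the bare end of the molecule. No hydrogen sits on any reacting atom.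

As drawn, from left to right, this step is a 1,3-dipolar cycloaddition of a nitrile sulfide to a nitrile.

Now count the connections. Two bonds form, and each runs from one molecule to the other. C6-N5 is a new bond, placing the bare nitrogen of the second molecule on the carbon that bears the acetyl group. S2-C8 is the other new bond, placing the charged end sulfur of the first molecule on the carbon that bears the ethylsulfonyl group. C6-N9 and N5-C8 are drawn as triple bonds on the left and stand as ring bonds on the right, with their atoms still joined. No bond comes apart in this step, and S2 stays bonded to N9.

The product, `CCS(=O)(=O)[c:8]1[n:5][c:6](C(C)=O)[n:9][s:2]1`, is a five-membered ring. Walking round it from C8, one meets S2, N9, C6 and N5, and then C8 again. The acetyl group stays on C6 and the ethylsulfonyl group stays on C8, with N5 lying between those two carbons on one side of the ring and S2 and N9 on the other. The formal charges on N9 and S2 are gone from the drawing.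

Energies are electronic, at B3LYP-D3(BJ)/def2-SVP in the gas phase, counted from the complex of the two partners; how far a bond has come means the share made of its change in Wiberg bond order between the path's two ends. 3.9 kcal/mol is the barrier, -52.0 kcal/mol the reaction energy. At the saddle point C6-N5 measures 2.32 Å (bond order 0.19) and S2-C8 measures 2.45 Å (bond order 0.30). On the mean the two forming bonds have come 18% of their way at the saddle point; the 55 steps of its class computed alike show a median of 20%, eight of ten between 17% and 22%: this step lies at the lower edge of that span, within a point of its end. Cut in two at their median reaction energy, -51.7 kcal/mol, these steps part so: the more downhill half has its saddle points at a median of 18%, the other half at 21%: in this class the bonds have come less far at the saddle points of the more downhill steps; this step is of the more downhill half. The 154 classes computed alike, cut in three by their median reaction energies: in the most downhill third (-108.0 kcal/mol to -35.0 kcal/mol) the classes' saddle points lie at a median of 26%, in the middle third at 39%, in the third at the uphill end (-10.0 kcal/mol to +38.3 kcal/mol) at 51%; this step's class, at -51.7 kcal/mol, is of the first third; for related steps textbooks know this direction, the more downhill the earlier the saddle point, as the Hammond postulate. Eight of ten or more of the steps of this step's class keep within 3 points of its median; allow for as much on a next step of the class; less far the more downhill that next step is. For steps of this kind the more reliable ωB97M-V/def2-TZVP puts the reaction energy about 8 kcal/mol lower than B3LYP-D3(BJ)/def2-SVP does, which would make it about -60 kcal/mol for this step. At ωB97M-V/def2-TZVP the median reaction energy for this step's class would be about -60 kcal/mol in place of -51.7 kcal/mol.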